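At the reactant end of the path stands `C[CH2:3]/[N+:6]([O-:7])=[N:4]\O`, with every bond still as drawn. The methylene carbon C3 of the ethyl group is attached to the positively charged nitrogen N6. That nitrogen also carries the negatively charged oxygen O7 and is doubly bonded to N4, which bears a hydroxyl group. The product is `C[CH2:3][O:7]/[N:6]=[N:4]/O`. In it C3 sits on O7, and O7 links the ethyl group to N6. Reading one drawing against the other, C3-N6 breaks and C3-O7 forms, so the ethyl group moves from nitrogen to the neighbouring oxygen. The atoms C3, N6 and O7 close a three-membered ring at the transition state, while N4 lies outside that ring. The formal charges on N6 and O7 are gone in the product.

The drawings leave several matters open. Where on the path does the transition state lie? How far has each of the two bonds to C3 come when the molecule reaches it? How high is the barrier? Does the migration pass through any resting place on the way?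

Two conventions are needed for the answers. For everything said on bonding, bond orders are Wiberg bond orders in the IAO basis and charges are IAO charges. For the energies, unless something else is named, an energy here is an electronic energy at B3LYP-D3(BJ)/def2-SVP in the gas phase, and a barrier is counted from the minimum at the reactant end of the path.

On the question of a resting place, the path runs in one stage. As for the location of the saddle point, the transition state comes at 40% of the stretch of the path in which the bonds change, and judged by how far the bond changes have come, the transition state is central.

The thing to look at there is the carbon C3, held between the nitrogen it is leaving and the oxygen it is moving to. In the computed path, 40% into the stretch of the path in which the bonds change, the electronic energy at B3LYP-D3(BJ)/def2-SVP in the gas phase stands at 67.2 kcal/mol above the minimum at the reactant end of the path; C3-O7 is 2.03 Å long (bond order 0.32), C3-N6 is 1.93 Å long (0.39). The two bonds to C3 can be set against each other at this geometry: at the transition state, C3-O7 is less advanced than C3-N6. Each bond also has its own midpoint on the path. For the bond to nitrogen, C3-N6 reaches half of its change at 37% of the stretch of the path in which the bonds change; for the bond to oxygen, C3-O7 reaches half of its change at 50% of that stretch.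

The height of this point is the barrier of the step. The path itself has a barrier in electronic energy above the minimum at the reactant end of the path at B3LYP-D3(BJ)/def2-SVP in the gas phase that comes to 67.2 kcal/mol. A single-point energy on the same geometries yields a barrier in electronic energy above the minimum at the reactant end of the path at ωB97M-V/def2-TZVP//B3LYP-D3(BJ)/def2-SVP in the gas phase that comes to 64.4 kcal/mol.

What remains is the product side of the saddle point. The matters to check there are what is left of the contact between C3 and N6, and how close the ethyl carbon has come to O7. The calculation finds that 75% into the stretch of the path in which the bonds change, the electronic energy at B3LYP-D3(BJ)/def2-SVP in the gas phase stands at 44.0 kcal/mol above the minimum at the reactant end of the path; C3-O7 is 1.79 Å long (bond order 0.75), C3-N6 is 2.10 Å long (0.05).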